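Notes to self on the ethyl shift in `C=C(C=[N+]=[C-]C)CC`. What the forecaster could see: the two drawn structures, the list of bonds that change, and the level and medium asked about. What it could not see: any number of the calculation, neither a geometry nor an energy.

Reading the structures first. The labelled step is `C=[C:4]([CH:3]=[N+:9]=[C-:2]C)[CH2:6]C>>C=[C:4]=[CH:3]/[N:9]=[C:2](/C)[CH2:6]C`. In the reactant the methylene carbon C6 of the ethyl group is bonded to C4, and C4 is joined through C3 and N9 to C2, which carries the formal negative charge next to the positive nitrogen. In the product `C=[C:4]=[CH:3]/[N:9]=[C:2](/C)[CH2:6]C` the ethyl group is bonded to C2, the formal charges are gone, and C4 is the middle carbon of a cumulated pair of double bonds. So C6-C2 forms and C6-C4 breaks. The reacting atoms C6, C4, C3, N9 and C2 make a ring of five atoms at the transition state.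

Now the forecast. The forecaster reasoned that C6 is a saturated primary carbon with nothing on it to support a bridge. It thought that alkyl groups are poor migrators, so the barrier should lie above that of a hydrogen shift over the same chain. The forecaster pictured C6 partly bonded to both C4 and C2 at once, a stretched three-centre arrangement. It argued that the energy released should pull the transition state toward the reactant, but that the difficulty of moving a carbon over four atoms should keep the geometry balanced between the two sides. The forming bond was expected to be somewhat longer than the breaking one, since the forecaster thought that the ylide carbon is still adjusting its geometry.

Then the calculation, geometry before energy. The saddle point shows lengths of 2.26 Å for C6-C2 and 2.09 Å for C6-C4 at the transition state. For the electronic side, bond orders are Wiberg bond orders in the IAO basis and charges are IAO charges, at B3LYP-D3(BJ)/def2-SVP on the data set's geometries. At C6 the two partial bonds come out as a bond order of 0.40 for C6-C2 at the transition state and a bond order of 0.48 for C6-C4. On each bond's share: C6-C2 has made 40% of its change in bond order, and C6-C4 has made 52% of its change in bond order. The chain between them has a bond order of 1.44 for C3-C4 and a bond order of 1.26 for C3-N9. The migrating carbon carries a charge of -0.31 e on C6.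

For the energies a convention is needed: barriers are counted from the reactant as the data set optimised it on its own; unless something else is named they are given in electronic energy, in the gas phase, at B3LYP-D3/TZVP. The RGD1 data set reports no path followed from this saddle point at a DFT level; it assigned the saddle point to this reaction with a trained classifier; the energies, at B3LYP-D3/TZVP, are the set's own, and the bond orders and charges are ours, at B3LYP-D3(BJ)/def2-SVP on the set's geometries. The calculation gives a barrier of 69.4 kcal/mol in electronic energy at B3LYP-D3/TZVP in the gas phase (above the reactant as the data set optimised it on its own). For the two sides it gives a reaction energy in electronic energy at B3LYP-D3/TZVP in the gas phase (between the molecules of the two sides, each as the data set optimised it on its own) that comes to -7.8 kcal/mol. The way back has a 77.2 kcal/mol reverse barrier in electronic energy at B3LYP-D3/TZVP in the gas phase (above the product as the data set optimised it on its own).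

Verdicts, item by item. On the forming bond: the blind forecast of 2.20 Å for C6-C2 at the transition state came out 0.06 Å too short, which counts as a hit. On the breaking bond: the forecast of 2.05 Å for C6-C4 came out 0.04 Å too short, which counts as a hit. On the look of the saddle point: the blind forecast that the transition state would be central holds: the saddle point is central. On the height: the blind forecast of 42.0 kcal/mol for the barrier in electronic energy at B3LYP-D3/TZVP in the gas phase (above the reactant as the data set optimised it on its own) came out 27.4 kcal/mol too low.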